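I write the step down and look at it. `C[C:3](C)([CH:10]=[CH2:11])[O:5][c:6]1c(/C=N/NC(=O)c2ncccn2)c[cH:8][c:4](C)[cH:7]1>>C[C:3](C)=[CH:10][CH2:11][C@H:7]1[C:6](=[O:5])C(/C=N/NC(=O)c2ncccn2)=C[CH:8]=[C:4]1C`

I begin with the atoms that react. C3 bears two methyl groups. It also bears O5 and C10, and C10 and C11 make up the vinyl group, with C11 as its terminal methylene carbon. O5 joins C3 to the ring carbon C6. C6 has two ring neighbours: C7, which carries a hydrogen, and a carbon that bears the hydrazone side chain. C7 sits next to C4, and C4 bears a methyl group. C8 sits on the other side of C4.

What happens here is a Claisen shift of an allyl aryl ether.

Now I count. One bond forms, C11-C7. One bond breaks, C3-O5. I note the rest from the drawing. O5-C6 rises to a double bond. C10-C3 becomes a double bond. C11-C10 becomes single. C4-C8 rises to a double bond. In the product, C7 carries a hydrogen and the new carbon chain.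

Two questions come next. How far apart are the atoms of the two reacting bonds at the transition state? And what is the barrier?

I take the geometry. In the reactant I see C3-O5 at 1.46 Å at the path's reactant end. The saddle point has C11-C7 measuring 2.18 Å and C3-O5 at 2.15 Å in the transition state. In the product I find C11-C7 measuring 1.57 Å in the path's last minimum.

Distances alone give me one part of the answer, so I turn to bonding. For what comes next, the Wiberg bond orders were taken from GFN2-xTB. The two reacting bonds show a C11-C7 bond order of 0.32 at the saddle point and a C3-O5 bond order of 0.24.

What about the three-carbon unit? I read a C10-C3 bond order of 1.40 and a C11-C10 bond order of 1.49.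

And the ring, with its oxygen? Here I note an O5-C6 bond order of 1.47, and on the ring itself a C6-C7 bond order of 1.19, a C7-C4 bond order of 1.26 and a C4-C8 bond order of 1.51.

Now the energy. The origin of coordinates and energies is the neural network potential OrbMol v2. One convention for what comes: barriers start from the minimum at the start of the path, as gas-phase electronic energy, save where noted.

How high is the climb? The computation gives a barrier that comes to 32.9 kcal/mol. One initial conformer underlies the barrier.

Where does the product stand? The step closes with an 8.0 kcal/mol reaction energy between the two end minima. The potential aims to copy ωB97M-V/def2-TZVPD. A correction fitted to DFT on similar steps lowered the energy of the saddle point by three tenths of a kcal/mol.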